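`CC(=O)OC[N+:3]([BH3-:7])=[CH2:4]>>CC(=O)OC[N:3]([BH2:7])[CH3:4]`

`COc1ccc([N+:3]([BH3-:7])=[CH2:4])cc1>>COc1ccc([N:3]([BH2:7])[CH3:4])cc1`

Taken from left to right as drawn, the one reaction is a hydride shift from boron to carbon in the Lewis adduct of a borane and an imine and so is the other.

One group on N3 is the whole change from one drawing to the other: the acetoxymethyl member carries there a methylene carbon bearing the acetate oxygen, and the 4-methoxyphenyl member carries a benzene ring, bound through a ring carbon, with the methoxy group at the ring position opposite. The left-hand side of each reaction is one molecule: N3 has a formal plus charge and a double bond to the methylene carbon C4, and B7 has a formal minus charge, three hydrogens, H7 among them, and a bond to N3. The right-hand side is again one molecule, now with no formal charges: C4 is a methyl carbon and B7 has two hydrogens. The new bond is H7-C4. B7-H7 is lost, and C4-N3 drops to a single bond. On each side the varied group sits on N3 itself, an atom whose bond to C4 changes, and the group's attached carbon is a neighbour of N3 alongside B7 and C4. The acetate part and the methoxy group stand further off from the changing bonds.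

At neither level is a structure relaxed again: reactants and products stand as optimised at B3LYP-D3(BJ)/def2-SVP; two reaction energies within 1.0 kcal/mol of each other are too close to call; otherwise the more negative one is named as the lower; a reaction energy is, for both members, the difference between the reactant and the product, each at its lowest located minimum, left-hand side subtracted from right-hand side; what is compared throughout is the electronic reaction energy in the gas phase.

The reaction energies at M06-2X/def2-TZVP are -33.8 kcal/mol (the acetoxymethyl member) and -31.9 kcal/mol (the 4-methoxyphenyl member): a difference of 1.9 kcal/mol, and the acetoxymethyl member lies lower.

The acetoxymethyl member has a reaction energy of -33.2 kcal/mol at ωB97M-V/def2-TZVP, the 4-methoxyphenyl member one of -31.0 kcal/mol; the acetoxymethyl member's reaction energy is the lower of the two, by 2.2 kcal/mol.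

The difference, the 4-methoxyphenyl member's reaction energy less the acetoxymethyl member's, is what a formal exchange would cost or give: the 4-methoxyphenyl member's reaction forwards together with the acetoxymethyl member's backwards.

Between M06-2X/def2-TZVP and ωB97M-V/def2-TZVP the shifts in reaction energy are +0.6 kcal/mol for the acetoxymethyl member, +0.9 kcal/mol for the 4-methoxyphenyl member; the difference between the two changes by 0.3 kcal/mol, from +1.9 kcal/mol to +2.2 kcal/mol.

Within the class (115 counted pairs from 80 reactions), a pair's difference changes by a median of 0.2 kcal/mol, against 0.6 kcal/mol for a reaction energy alone, both as sizes; in eight pairs out of ten the change is 0.4 kcal/mol or less; ranking is possible at M06-2X/def2-TZVP for 82 pairs: at ωB97M-V/def2-TZVP the ranking comes out the same in 78, opposite in none, too close to call in 4; that count includes this pair.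

In the case of one more pair from this class, the difference at ωB97M-V/def2-TZVP can be put equal to the one at M06-2X/def2-TZVP, a rule that is off by 0.4 kcal/mol or less eight times out of ten; in 78 of the 82 ranked pairs the lower member stays the same; for a single reaction energy the median shift is 0.6 kcal/mol, two times the difference's 0.2 kcal/mol or more; whether either level is right in itself, these counts do not say.

This pair: a change of 0.3 kcal/mol in the difference, within the 0.4 kcal/mol that covers eight pairs in ten; the ranking is the same both times: the acetoxymethyl member lies lower at M06-2X/def2-TZVP and at ωB97M-V/def2-TZVP.

How often such an estimate holds was counted on some computed cases of the class; for further cases it may hold less often.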